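`C=CC[N:7]=[N+:9]=[N-:4].FC(F)(F)[C:1]#[CH:8]>>C=CC[n:7]1[n:9][n:4][cH:8][c:1]1C(F)(F)F`

`CC(C)(C)[N:7]=[N+:9]=[N-:4].FC(F)(F)[C:1]#[CH:8]>>CC(C)(C)[n:7]1[n:9][n:4][cH:8][c:1]1C(F)(F)F`

The two reactions drawn here belong to one class: read from left to right, each is a 1,3-dipolar cycloaddition of an azide to an alkyne.

Both reactions use the same alkyne, a carbon-carbon triple bond with a trifluoromethyl group on C1 and a hydrogen on C8. Its partner in each is an organic azide, a chain of three nitrogens in which N7 carries a carbon group, N9 stands in the middle and N4 is the free end. The same two new bonds form in both: N7-C1 and N4-C8. As drawn, no bond breaks: N9 stays between N7 and N4, and C1 stays joined to C8. The one thing changed is the group on N7, so it sits directly on an atom that gains a bond. In the allyl member that group is a three-carbon chain, joined through its methylene carbon and ending in a carbon-carbon double bond that stays as drawn. In the tert-butyl member it is a single carbon joined to N7 and carrying three methyl groups. Each product is a triazole, a five-membered ring of three nitrogens and two carbons. On that ring, N7 holds the varied group and its neighbour C1 holds the trifluoromethyl group.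

At 1.0 kcal/mol or less a gap counts as too close to call; the kind of energy and the medium stay the same throughout: electronic energy, in the gas phase; for either member a barrier is the height above the separated molecules; the energies at both levels rest on the geometries optimised at B3LYP-D3(BJ)/def2-SVP. For the allyl member the barrier at B3LYP-D3(BJ)/def2-SVP is 8.5 kcal/mol, for the tert-butyl member it is 9.7 kcal/mol: the two lie 1.2 kcal/mol apart, and the allyl member has the lower barrier. At B3LYP-D3(BJ)/def2-TZVP one finds a barrier of 13.8 kcal/mol for the allyl member and of 15.3 kcal/mol for the tert-butyl member: the two lie 1.5 kcal/mol apart, and the allyl member has the lower barrier. The barriers move by +5.3 kcal/mol for the allyl member and by +5.6 kcal/mol for the tert-butyl member between B3LYP-D3(BJ)/def2-SVP and B3LYP-D3(BJ)/def2-TZVP; the tert-butyl member's barrier less the allyl member's makes a gap of +1.2 kcal/mol before the change and of +1.5 kcal/mol after, a move of 0.3 kcal/mol. With 420 pairs of 327 reactions of this class counted, 3.9 kcal/mol is the median size of a barrier's move and 0.3 kcal/mol that of a gap's; eight of ten gaps move by 0.7 kcal/mol or less; 226 of the pairs have a gap that is called at B3LYP-D3(BJ)/def2-SVP: at B3LYP-D3(BJ)/def2-TZVP the order is kept in 183 of these, turned round in 1 and too close to call in 42; this pair is among those counted. When a further pair of the class is taken up, what the gap is at B3LYP-D3(BJ)/def2-SVP serves as the estimate at B3LYP-D3(BJ)/def2-TZVP, and 0.7 kcal/mol is what eight of ten keep within; a single barrier is another matter: its median move, 3.9 kcal/mol, is at least twice the gap's, 0.3 kcal/mol; the 0.7 kcal/mol comes from the spread of the gaps' moves and holds nothing of the error of either level. The gap of this pair moves by 0.3 kcal/mol, which lies within the 0.7 kcal/mol of eight in ten; the allyl member has the lower barrier at B3LYP-D3(BJ)/def2-SVP and at B3LYP-D3(BJ)/def2-TZVP alike: the order holds.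

How often such an estimate holds was counted on some computed cases of the class; for further cases it may hold less often.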